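`Cc1ccc([C:10]2=[C:9](C#N)[C:2](=[O:8])[C:1](=[O:6])[O:3]2)cc1>>Cc1ccc([C:10]([C:9](C#N)=[C:2]=[O:8])=[O:3])cc1.[C-:1]#[O+:6]`

`CCC[C:10]1=[C:9](C#N)[C:2](=[O:8])[C:1](=[O:6])[O:3]1>>CCC[C:10]([C:9](C#N)=[C:2]=[O:8])=[O:3].[C-:1]#[O+:6]`

The pair shown is made of two reactions of a single class: each time, from left to right as drawn, a loss of carbon monoxide from a furan-2,3-dione to an alpha-oxoketene.

Both reactions have one molecule on the left-hand side, built on the same five-membered ring of O3, C1, C2, C9 and C10. In that ring C1 and C2 are neighbouring carbonyl carbons bearing O6 and O8, C9 carries the cyano group, and a double bond joins C9 to C10. The right-hand side holds two molecules in each case: carbon monoxide, made of C1 and O6, and an open-chain alpha-oxoketene, in which C10 is a ketone carbon bearing O3 and C9 is bonded to C2 of the ketene unit, with O8 at its end. The bonds that change are the same in both reactions. O3-C1 breaks and C1-C2 breaks, which opens the ring and separates C1 and O6 from it. O3-C10 rises to a double bond. C2-C9 rises to a double bond. C9-C10 drops to a single bond. C1-O6, a double bond on the left-hand side, is a triple bond on the right-hand side.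

The changed group stands on C10, an atom whose bonds change, on both sides of each reaction. In the 4-methylphenyl member C10 carries a benzene ring through one of its ring carbons, with the methyl group at the opposite ring position, further off from the reacting atoms. In the propyl member C10 carries the methylene end of a straight three-carbon chain.

In the solvent model no structure is relaxed again: reactants and products stand as optimised in the gas phase; a difference of 1.0 kcal/mol or less is too close to call; above that, the lower reaction energy is the more negative or less positive one; both reaction energies are defined alike: the difference between the separate, relaxed molecules of the two sides, with the left-hand side subtracted; only the medium changes; the reaction energies stay electronic and at B3LYP-D3(BJ)/def2-SVP.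

The reaction energies in the gas phase are 27.7 kcal/mol (the 4-methylphenyl member) and 23.2 kcal/mol (the propyl member): a difference of 4.5 kcal/mol, and the propyl member lies lower.

Taken in a conductor-like polarizable continuum model of toluene, the reaction energy is 29.0 kcal/mol in the 4-methylphenyl member's case and 24.6 kcal/mol in the propyl member's; the propyl member's reaction energy is the lower of the two, by 4.4 kcal/mol.

The difference, the propyl member's reaction energy less the 4-methylphenyl member's, is what a formal exchange would cost or give: the propyl member's reaction forwards together with the 4-methylphenyl member's backwards.

Between the gas phase and the conductor-like model of toluene the shifts in reaction energy are +1.3 kcal/mol for the 4-methylphenyl member, +1.4 kcal/mol for the propyl member; that takes the difference from -4.5 kcal/mol to -4.4 kcal/mol: a change of 0.1 kcal/mol.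

For 387 counted pairs from 281 reactions of the class, this change of medium shifts a reaction energy by 1.0 kcal/mol and the difference within a pair by 0.2 kcal/mol, median sizes; in eight pairs out of ten the difference changes by at most 0.5 kcal/mol; 227 pairs can be ranked in the gas phase, and in the conductor-like model of toluene the ranking is unchanged in 221, reversed in none and lost, as too close, in 6; this pair was itself counted for the class.

For one more pair from the class, estimate the difference in the conductor-like model of toluene by the one in the gas phase; eight times out of ten the two lie within 0.5 kcal/mol; the ranking is kept in 221 of 227 ranked pairs; one reaction energy alone shifts by 1.0 kcal/mol in the median, at least double the 0.2 kcal/mol of a difference; agreement between the two settings is counted; the accuracy of the continuum model is a separate matter.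

Carried over unchanged, this pair's difference would be off by 0.1 kcal/mol, within the 0.5 kcal/mol allowed; and the propyl member keeps the lower reaction energy from the gas phase to the conductor-like model of toluene.

How often such an estimate holds was counted on some computed cases of the class; for further cases it may hold less often.

On the same geometries the more reliable ωB97M-V/def2-TZVP gives gas-phase reaction energies of +18.0 kcal/mol for the 4-methylphenyl member and +15.4 kcal/mol for the propyl member.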